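Problem: for the rearrangement `C[C@H]1N[C@H:6]1[C:9]#[N:7]>>C[C@H]1N[C@H:6]1[N+:7]#[C-:9]`, treated at B3LYP-D3(BJ)/def2-SVP in the gas phase, give the barrier as electronic energy, counted from the minimum at the reactant end of the path. Give also the length of each forming or breaking bond at the transition state.

Solution: As drawn, the ring carbon C6 carries a cyano group through C9, and N7 is the outer end of that group. In the product the same group is attached through N7, and C9 is the outer atom with a formal negative charge. Two bonds change: C6-C9 breaks and C6-N7 forms. The three reacting atoms make a ring of three at the saddle point.

Does the group turn over in a single event? At this level, the path runs in one stage. How far is each end of the group from C6 at the top? The calculation gives C6-N7 at 1.82 Å and C6-C9 at 1.72 Å at the transition state. The reference distances are C6-C9 at 1.45 Å at the reactant end of the path and C6-N7 at 1.40 Å at the product end of the path. Where on the path does the saddle point lie? By bond order, this is a central transition state, with a mean progress of 42% over the two forming and breaking bonds (by Wiberg bond order) at the transition state. What does the climb cost? This level gives a barrier of 61.5 kcal/mol in electronic energy above the minimum at the reactant end of the path.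

To sum up, the barrier is 61.5 kcal/mol in electronic energy, counted from the reactant, at B3LYP-D3(BJ)/def2-SVP in the gas phase. At the saddle point C6-N7 is 1.82 Å and C6-C9 is 1.72 Å.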